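The reactant is an open chain: a ketone carbonyl carries on one side an imine carbon with a methyl group and on the other an alkene that ends in a carbon bearing a methyl and an amino group. The product is a ketene.

`[H]/N=[C:1](\C)[C:2](=[O:9])/[CH:4]=[C:7](\C)N>>[H]/N=[C:1](\C)[C:7](C)(N)[CH:4]=[C:2]=[O:9]`

As drawn, C1-C7 forms and C2-C1 breaks, so the imine group migrates along the chain.

In e, and in the order reactant end of the path, transition state, product end, the labelled atoms bear these IAO charges, at B3LYP-D3(BJ)/def2-SVP: C1 0.15, 0.04, 0.16; C2 0.32, 0.35, 0.42; C4 -0.30, -0.41, -0.37; C7 0.19, 0.27, 0.15; O9 -0.45, -0.39, -0.28. C1 is the imine carbon, doubly bonded to nitrogen and bearing a methyl group, and it is the atom that migrates; of the three places it is at the transition state that C1 is most negative: by 0.11 e against the reactant end of the path, by 0.12 e against the product end. C4 is the alkene carbon with one hydrogen, placed between the carbonyl carbon C2 and the amino-substituted carbon C7; among the labelled atoms C4 and C1 have become more negative on the way to the transition state, by 0.11 e and 0.11 e, more than any other.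

Once more in the order reactant end of the path, transition state, product end, the bonds that change have these Wiberg orders (IAO basis, at B3LYP-D3(BJ)/def2-SVP): C1-C7 0.00, 0.29, 0.93; C2-C1 0.94, 0.42, 0.01; C2-C4 1.15, 1.57, 1.72; C2-O9 1.71, 1.77, 2.04; C7-C4 1.57, 1.02, 0.94. C2-C1 joins the imine carbon to the carbonyl carbon, and C1-C7 joins it to the carbon that holds the amino group; of the bonds that form or break, C2-C1, which breaks, has come furthest at the transition state, 55% of its change in bond order, and C1-C7, which forms, least, 32%. Over the bonds that form or break (C1-C7 and C2-C1), and not over those that only change their order, the synchronicity at the transition state comes to 0.72; at 1 all of them would have gone through the same share of their change in bond order. Reactant end of the path, transition state, product end: in that order, the sum of the Wiberg orders of the changing bonds that end at one atom: C1 (C1-C7 and C2-C1): 0.94, 0.71, 0.94, the transition state's the lowest of the three; C4 (C2-C4 and C7-C4): 2.72, 2.59, 2.66, the transition state's neither the lowest nor the highest of the three by as much as 0.10. Where a labelled atom with two or more changing bonds is more negative at the transition state than at either end of the path, the sum of these bonds' orders is lowest at the transition state, by 0.10 or more against both ends, in 95 of every 100 such atoms in the steps computed for this set as this one was, neither lowest nor highest by that much in 5, and highest in 0; C1 belongs to the 95 with the lowest sum at the transition state. For the migration of the imine group from C2 to C7 the calculation gives a barrier of 62.8 kcal/mol in electronic energy above the minimum at the reactant end of the path at ωB97M-V/def2-TZVP//B3LYP-D3(BJ)/def2-SVP in the gas phase.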